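Which bonds have to be made and broken, and between which labelled atoms, in `[CH:9]#[N+:4][O-:3].CC(=O)O[C:7]1=[CH:5]CCC1>>CC(=O)O[C@:7]12CCC[C@H:5]1[O:3][N:4]=[CH:9]2`?

As drawn, from left to right, this step is a 1,3-dipolar cycloaddition of a nitrile oxide to an alkene.

Two bonds form, C9-C7 and O3-C5, and no bond breaks as drawn. The triple bond C9-N4 drops to a double bond, and the double bond C7-C5 drops to a single bond.

What are the two molecules? The nitrile oxide is a chain of three heavy atoms: C9, N4 and O3. C9 carries one hydrogen and no other substituent, N4 bears a formal positive charge, and O3 bears a formal negative charge. The alkene is a five-membered carbon ring that holds the double bond C7-C5 and three methylene groups.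

What sits at the two alkene carbons? C7 carries the acetoxy group, joined through its ester oxygen, and has no hydrogen. C5 carries one hydrogen. Each of the two is also bonded to one ring methylene group.

Which ends are joined? C9, the carbon end of the nitrile oxide, meets C7, the ring carbon with the acetoxy group. O3, the oxygen end, meets C5, the ring carbon with the hydrogen. At the saddle point the reacting atoms C9, N4, O3, C5 and C7 form a ring of five atoms.

What is new in the product? A five-membered ring of O3, N4, C9, C7 and C5 now shares C7-C5 with the carbon ring. C7 bears the acetoxy group and C9, C5 bears O3 and its hydrogen, and N4 and O3 carry no formal charge.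

The geometries come from B3LYP-D3(BJ)/def2-SVP; the barriers, electronic energies in the gas phase, count from the separated molecules.

At B3LYP-D3(BJ)/def2-SVP this step's barrier is 10.3 kcal/mol, at B3LYP-D3(BJ)/def2-TZVP 12.6 kcal/mol: a move by +2.3 kcal/mol. Among the 1,453 steps of its class computed alike the median move is +2.9 kcal/mol; between +2.1 kcal/mol and +4.0 kcal/mol lie eight of ten: this step lies inside that span. What to allow for on a next step of this class computed alike: 1.1 kcal/mol around the barrier at B3LYP-D3(BJ)/def2-SVP with the class's median added, as in eight of ten or more of these steps. This step's own sum, 13.2 kcal/mol, misses its barrier at B3LYP-D3(BJ)/def2-TZVP by 0.6 kcal/mol: within the allowance.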